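Before any number is trusted, it pays to see what the drawing alone gives. The starting molecule is `CS[c:9]1[cH:7][cH:3][c:13]([O:11][CH2:8][CH:10]=[CH2:5])[cH:2][cH:12]1`, a six-membered carbon ring that carries a methylthio group on C9 and, across the ring on C13, an oxygen atom, O11. That oxygen is bonded to the methylene carbon C8, which is joined to C10, and C10 holds a double bond to the terminal methylene C5. Next to C13 in the ring sits C3, which bears one hydrogen atom. C7 links C3 to C9, the carbon with the sulfur substituent.

The product is `CS[C:9]1=[CH:7][C@H:3]([CH2:5][CH:10]=[CH2:8])[C:13](=[O:11])[CH:2]=[CH:12]1`. Reading one drawing against the other, C3-C5 forms and O11-C8 breaks. C13-O11 rises to a double bond, and so does C8-C10, while C10-C5 drops to a single bond. C3 now carries the allyl chain as well as its hydrogen atom, and the chain is attached by the end that was free in the reactant. Six of the labelled atoms, O11, C8, C10, C5, C3 and C13, make up the ring of the transition state, and its shape is a chair.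

Which questions are open at this point? Where do the two key bonds stand at the start of the stretch in which the bonds change, and what has the energy cost been there? How high is the top, and where along the stretch does it lie? Do the bond to oxygen and the new bond to carbon change as a pair, or one after the other?

Two conventions must be fixed before any answer means something. On energies, barriers are counted from the minimum at the reactant end of the path; unless something else is named they are given in electronic energy, in the gas phase, at B3LYP-D3(BJ)/def2-SVP. On the measures of bonding, charges are IAO charges and bond orders are Wiberg bond orders in the IAO basis.

Now to the reactant end, with an eye on the gap between C3 and C5 and on the link from O11 to C8: at 3% of the stretch of the path in which the bonds change the electronic energy at B3LYP-D3(BJ)/def2-SVP in the gas phase is 11.9 kcal/mol above the minimum at the reactant end of the path, with C3-C5 at 2.62 Å (bond order 0.04), O11-C8 at 1.50 Å (0.88).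

The next thing to ask about is the height of the top. The path passes over a barrier of 32.6 kcal/mol in electronic energy above the minimum at the reactant end of the path at B3LYP-D3(BJ)/def2-SVP in the gas phase. A sceptic asks for a second opinion on the same geometries, and that gives a barrier of 38.8 kcal/mol in electronic energy above the minimum at the reactant end of the path at ωB97M-V/def2-TZVP//B3LYP-D3(BJ)/def2-SVP in the gas phase.

Where does this top lie? According to the computed path, the transition state comes at 53% of the stretch of the path in which the bonds change.

Then the question of sequence. In the calculation, along the path O11-C8 changes before C3-C5.

What remains is the product end, where the same two distances are to be looked at again: at 100% of the stretch of the path in which the bonds change the electronic energy at B3LYP-D3(BJ)/def2-SVP in the gas phase is 17.3 kcal/mol above the minimum at the reactant end of the path, with C3-C5 at 1.64 Å (bond order 0.88), O11-C8 at 2.54 Å (0.04).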